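How high is the barrier when `c1ccc([C:4](COC/[CH:9]=[CH:3]/[CH:6]=[CH2:5])=[CH2:7])nc1>>c1ccc([C@@:4]23COC[C@@H:9]2[CH:3]=[CH:6][CH2:5][CH2:7]3)nc1` runs, and what does its transition state look like?

The first thing a forecaster would see in these structures is a diene and a dienophile. The diene should be the chain C9, C3, C6, C5, and the dienophile should be the C4-C7 double bond. The step drawn here, read from left to right, is an intramolecular Diels-Alder reaction.

Let us read the drawing before anything else. C4 carries a pyridine ring, joined through the ring carbon next to the nitrogen. C4 also carries the tether, which runs through a methylene group, an oxygen and a second methylene group to C9. Both C5 and C7 are terminal methylene carbons. Two bonds form, C5-C7 and C9-C4. C6-C3 rises to a double bond, while C5-C6, C3-C9 and C7-C4 each drop to a single bond. The product holds a six-membered carbon ring fused to a five-membered ring that contains the oxygen.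

Now follow the forecaster's reasoning on the two new bonds. The forecaster reasoned that the pyridyl group would polarize the dienophile. It reasoned that C7, the unsubstituted end, should pair most readily with a diene terminus. The forecaster expected bond formation at C4 to trail, since C4 would become a quaternary center. The tether was thought to pull C9 and C4 toward each other, but the forecaster judged that this would only partly offset the effect at C4. C5-C7 should therefore be the shorter forming bond at the transition state, and C9-C4 should be the longer one.

On the energy, the forecaster judged that the diene was unactivated and that the dienophile was only modestly activated. The forecaster reasoned that the tether should reduce the entropy cost, and it concluded that the intrinsic electronic cost should still set the barrier. The forecaster concluded that the transition state should be central, with its two bonds unevenly developed.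

Now we can turn to the calculation. For everything below, energies are given in free energy (harmonic, 1 M) at ωB97M-V/def2-TZVP//B3LYP-D3(BJ)/def2-SVP in the gas phase, unless something else is named, and a barrier is counted from the minimum at the reactant end of the path.

For the step as drawn, the calculation gives a 23.5 kcal/mol barrier in free energy (harmonic, 1 M) above the minimum at the reactant end of the path at ωB97M-V/def2-TZVP//B3LYP-D3(BJ)/def2-SVP in the gas phase. The blind forecast of 28.0 kcal/mol for the barrier in free energy (harmonic, 1 M) above the minimum at the reactant end of the path at ωB97M-V/def2-TZVP//B3LYP-D3(BJ)/def2-SVP in the gas phase was 4.5 kcal/mol too high.

Over the whole step, from the open chain to the fused rings, the balance is a reaction energy in free energy (harmonic, 1 M) between the minima at the two ends of the path at ωB97M-V/def2-TZVP//B3LYP-D3(BJ)/def2-SVP in the gas phase that comes to -32.9 kcal/mol. The path has a single stage.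

Next, take the geometry of the saddle point. Its ring fusion is cis. The optimised structure has C5-C7 at 2.12 Å at the transition state. The forecast of 2.18 Å for C5-C7 was 0.06 Å too long, which counts as a hit.

The other forming bond appears with C9-C4 at 2.41 Å. The forecast of 2.36 Å for C9-C4 was 0.05 Å too short, which counts as a hit.

In the product, the two new bonds stand with C5-C7 at 1.53 Å at the product end of the path and C9-C4 at 1.57 Å.

For the look of the transition state, we need bond orders. Charges are IAO charges and bond orders are Wiberg bond orders in the IAO basis, at B3LYP-D3(BJ)/def2-SVP. The forming bonds show a bond order of 0.43 for C5-C7 at the transition state and a bond order of 0.24 for C9-C4. Along the diene chain there stand a bond order of 1.36 for C6-C3, a bond order of 1.47 for C5-C6 and a bond order of 1.54 for C3-C9. The dienophile carries a bond order of 1.45 for C7-C4.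

How far have the two new bonds come at the saddle point? C5-C7 has made 42% of its change in bond order, and C9-C4 has made 25% of its change in bond order. The two forming bonds have made 34% of their change in bond order on average. The blind forecast that the transition state would be central does not hold: the transition state is early.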